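You asked how the quinoline end of this molecule swings round, and the answer starts with the drawing: `Cc1ccc[c:10](-[c:5]2n(CC(=O)Nc3cccc(C#N)c3)n[cH:8][c:9]2-[c:2]2[cH:1]cnc3ccc[cH:7][c:3]32)n1`. Begin at the nitrile group on the benzene ring and walk inward. That ring carries the nitrogen of an amide, the amide carbonyl leads to a methylene group, and the methylene sits on a nitrogen of a five-membered pyrazole ring. From that nitrogen, one step round the ring reaches C5, which holds a methylpyridine ring through C5-C10. The other way round, the second ring nitrogen leads to C8, and C9 lies between C8 and C5. C9 is bonded to C2, a carbon of the quinoline, and there is your moving part.

No bond forms or breaks: this is the passage of two linked aromatic rings through a common plane. Every figure below has one origin. The neural network potential OrbMol v2 produced energies and geometries. Now put your finger on C9-C2 and look along it. Of the four atoms beside the axis, C3 belongs to a fused ring, C1 bears a hydrogen, C5 bears an aryl ring and C8 bears a hydrogen. Going through the plane brings C5 past C1 and C8 past C3. Only this passage was computed, not the one that brings C5 past C3.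

The drawing leaves several things open. How far do the two ring planes turn? What happens to the bond itself and to the angle beside it? How tight do the contacts get on each edge? Does anything else move along with the quinoline? And what does the passage cost?

Take the rings first. The angle between the two ring planes goes from about 55° in the starting form to 1° at the top of the barrier and to about 55° in the final form. The torsion angle C5-C9-C2-C3 measures -179° at the top of the barrier. Now the bond and its angle. C9-C2 passes from 1.47 Å in the starting form to 1.49 Å at the top of the barrier and to 1.47 Å in the final form. The angle C8-C9-C2 runs from 128° in the starting form to 131° at the top of the barrier and to 129° in the final form. Then go to the two edges. Where C5 passes C1, C10···H1 closes to 2.26 Å at the top of the barrier. On the edge where C8 faces C3, the closest contact at the top of the barrier is H8···H7 at 1.74 Å. Finally, glance back along the pyrazole. A turn about C10-C5 comes with the motion. The potential mimics ωB97M-V with def2-TZVPD.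

That leaves the cost of the passage, which needs one convention stated first. Gas-phase electronic energy is meant, measured from the first minimum, where nothing else is named. The climb carries a barrier of 10.3 kcal/mol in electronic energy. The path started from a single starting conformer. The same climb carries a barrier of 11.1 kcal/mol in free energy at 298 K, Grimme's treatment of low modes. The end lies 1.0 kcal/mol above the start in electronic energy. The free energy of the step at 298 K comes to 1.0 kcal/mol. Counted from the final form, the step carries a return barrier of 9.3 kcal/mol in electronic energy.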